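`Br[C:1]#[N+:6][O-:4].COC(=O)[C:2](F)=[CH2:3]`

Bromine sits directly on C1, the carbon end of the three-atom chain C1, N6, O4 in `Br[C:1]#[N+:6][O-:4]`, and it is the only substituent that this molecule carries. As drawn, C1 is triply bonded to N6, N6 bears a formal positive charge and O4 bears a formal negative charge. The second reactant, `COC(=O)[C:2](F)=[CH2:3]`, is an alkene whose two carbons are unequally substituted. C2 carries a fluorine atom and a methyl ester group, the ester joined to C2 through its carbonyl carbon, while C3 is a methylene end with two hydrogens. Both substituents of the alkene thus stand on one carbon, and each is attached directly to a reacting atom.

The reaction joins the two ends of the chain to the two alkene carbons. The new bond C1-C2 forms between the carbon end of the chain and the substituted alkene carbon, and the new bond O4-C3 forms between the oxygen end of the chain and the methylene end. In the same step, C1-N6 drops to a double bond and C2-C3 drops to a single bond.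

The product, `COC(=O)[C@@:2]1(F)[C:1](Br)=[N:6][O:4][CH2:3]1`, holds a five-membered ring that runs from C1 through N6, O4, C3 and C2 back to C1, and it carries no formal charges. Bromine stays on C1, now a ring carbon double-bonded to N6. Fluorine and the methyl ester group both stay on C2, which is drawn as a stereocentre with a defined configuration; its four neighbours are C1, C3, fluorine and the carbonyl carbon of the ester. C3 keeps its two hydrogens and stands in the ring between C2 and O4. The ester group passes into the product as it is drawn in the reactant.

48 reactions that we have computed ourselves make up a card of this reaction's class: each, as drawn, a 1,3-dipolar cycloaddition of a nitrile oxide to an alkene, each with a path that joins its two ends; all of them are computed here along the path that bonds the substituted carbon of the alkene to the carbon end of the dipole, pair a nitrile oxide with a 1,1-disubstituted alkene, and vary in the group on the nitrile oxide's carbon and in the group on the acrylate carbon that bears the ester. A barrier counts from the separated molecules; all energies are electronic, at ωB97M-V/def2-TZVP//B3LYP-D3(BJ)/def2-SVP in the gas phase. The card's median barrier is 11.9 kcal/mol, and eight of ten of its barriers lie between 9.2 kcal/mol and 14.7 kcal/mol. As an estimate for a member left out, the median of the others has a mean absolute error of 1.8 kcal/mol; for 58% of the members it lies within two kcal/mol. This reaction's own estimate, made without it, is 11.9 kcal/mol. Computed for this reaction itself, the barrier is 11.8 kcal/mol. That lies inside the span of the card's middle eight tenths. The estimate came out 0.1 kcal/mol too high, a miss smaller than the card's mean error of 1.8 kcal/mol. At the saddle point, C1-C2 measures 2.20 Å to 2.29 Å in eight of ten of the card's reactions, 2.24 Å by the card's estimate and 2.26 Å in the calculation; O4-C3 measures 2.11 Å to 2.25 Å in eight of ten of the card's reactions, 2.20 Å by the card's estimate and 2.22 Å in the calculation. Judged by how far the bond changes have come, the transition state is early.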